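Given `N#C[C@H:2]1C[C@@H:6]2[N:8]1[CH2:3]2>>N#C[C@H:2]1C[C@H:6]1[N:8]=[CH2:3]`, which of the bonds C2-C6, C6-C3, C2-N8 and C3-N8 have to be made, which have to be broken, and what barrier does the step carry? This step is classed by the bonds that change in it: a carbon-carbon bond forms, a carbon-carbon bond breaks, a carbon-nitrogen bond breaks and a carbon-nitrogen single bond becomes a double bond; the other members are steps that start from one molecule, taken from two public data sets and computed anew, that share this pattern. Membership goes by the changing bonds and by which of them share an atom, not by what else the molecule bears; the largest member has 10 non-hydrogen atoms.

C2-C6 forms, C6-C3 and C2-N8 break, and C3-N8 rises to a double bond. The reactant holds five ring atoms in two rings and carries no formal charge. Its four-membered ring consists of C2, an unlabelled methylene carbon, C6 and N8, in that order. Its three-membered ring consists of C6, N8 and C3, and the two rings share C6 and N8. N8 is bonded to the three carbons C2, C3 and C6 and bears no hydrogen. C2 bears the cyano group and one hydrogen, C6 one hydrogen, and C3 two hydrogens. At the saddle point C2, C6, C3 and N8 form a ring of four atoms. New in the product is a three-membered carbon ring of C2, C6 and the unlabelled methylene carbon. On this ring C2 bears the cyano group and C6 bears N8, which is doubly bonded to C3, now a methylene end.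

In this class one molecule passes through the saddle point; its barriers here are measured from the minimum at the reactant end of the path, at B3LYP-D3(BJ)/def2-SVP, gas phase, on that level's own geometries and harmonic frequencies. No vibration is ever at rest; what all of them keep at absolute zero is the zero-point energy, and its change enters the barrier. This step's barrier goes from 70.3 kcal/mol in electronic energy to 67.1 kcal/mol with zero-point energy: by -3.2 kcal/mol. In the 151 steps counted for this class the median correction is -3.2 kcal/mol, four in five from -4.2 kcal/mol to -2.4 kcal/mol; this step's correction lies inside that range. With 3.2 kcal/mol taken off, the electronic barrier met the barrier with zero-point energy within 1.0 kcal/mol in at least four of five counted steps; the same serves for a further step of the class. For this step the median correction gives 67.1 kcal/mol, the computed barrier 67.1 kcal/mol: a gap of 0.0 kcal/mol, inside the margin.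

How often such an estimate holds was counted on some computed cases of the class; for further cases it may hold less often.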